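`C[C@@H:1]1[C:5](=O)[O:9][CH2:3][CH:8]=[C:4]1c1ccccc1>>C/[CH:1]=[C:4](\c1ccccc1)[CH:8]=[CH2:3].O=[C:5]=[O:9]`

`C[C@H:1]1[C:5](=O)[O:9][CH2:3][CH:8]=[C:4]1F>>C/[CH:1]=[C:4](\F)[CH:8]=[CH2:3].O=[C:5]=[O:9]`

Each of the two reactions drawn here, read from left to right, is a retro-hetero-Diels-Alder loss of carbon dioxide from a 3,6-dihydro-2-pyranone to a diene.

Same in both: the ring skeleton and everything that happens to it. The phenyl member and the fluoro member each start from a six-membered ring holding an ester group and one carbon-carbon double bond. Going round the ring: C1 carries a methyl group and a hydrogen and is bonded to the carbonyl carbon C5; C5 is bonded to the ring oxygen O9; O9 to the methylene carbon C3; C3 to C8; C8 is double-bonded to C4; and C4 is bonded back to C1. Two bonds break, C1-C5 and C3-O9, and that cuts the ring into two fragments. As drawn, C1-C4 rises to a double bond, C8-C3 rises to a double bond, O9-C5 rises to a double bond, and C4-C8 drops to a single bond. The one change is the group on C4: a phenyl group in the phenyl member, a fluorine atom in the fluoro member. C4 holds neither of the two breaking bonds; it sits next to C1, which loses its bond to C5. The products are carbon dioxide, made of C5, its carbonyl oxygen and O9, and a diene running C3, C8, C4, C1, with the methyl group on C1 and the varied group on C4.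

For either member a barrier is the height above the reactant at its lowest located minimum; the kind of energy and the medium stay the same throughout: electronic energy, in the gas phase; the energies at both levels rest on the geometries optimised at B3LYP-D3(BJ)/def2-SVP; a gap is called only where it is larger than 1.0 kcal/mol.

At B3LYP-D3(BJ)/def2-SVP, the phenyl member has a barrier of 37.6 kcal/mol and the fluoro member one of 35.6 kcal/mol; between the two lies a gap of 2.0 kcal/mol, the fluoro member being the lower.

The barriers at B3LYP-D3(BJ)/def2-TZVP are 35.2 kcal/mol for the phenyl member and 33.4 kcal/mol for the fluoro member; between the two lies a gap of 1.8 kcal/mol, the fluoro member being the lower.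

The change from B3LYP-D3(BJ)/def2-SVP to B3LYP-D3(BJ)/def2-TZVP moves the phenyl member's barrier by -2.4 kcal/mol and the fluoro member's by -2.2 kcal/mol: the gap (the fluoro member's barrier less the phenyl member's) goes from -2.0 kcal/mol to -1.8 kcal/mol and so moves by 0.2 kcal/mol.

Among 387 counted pairs that 306 reactions of the class form, 3.0 kcal/mol is the median size of a barrier's move and 0.4 kcal/mol that of a gap's; eight of ten gaps move by 0.8 kcal/mol or less; of the 267 pairs whose gap is called at B3LYP-D3(BJ)/def2-SVP, the order at B3LYP-D3(BJ)/def2-TZVP is the same in 244, the reverse in none and too close to call in 23; this pair is one of those counted.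

As for a further pair of this class, the gap at B3LYP-D3(BJ)/def2-TZVP is estimated as the gap at B3LYP-D3(BJ)/def2-SVP, plus or minus 0.8 kcal/mol in eight cases of ten; a single barrier is another matter: its median move, 3.0 kcal/mol, is at least twice the gap's, 0.4 kcal/mol; how true either level is lies outside these numbers.

This pair's own move of the gap, 0.2 kcal/mol, lies within the 0.8 kcal/mol that covers eight cases of ten; the order of the two holds, with the fluoro member the lower at B3LYP-D3(BJ)/def2-SVP as at B3LYP-D3(BJ)/def2-TZVP.

How often such an estimate holds was counted on some computed cases of the class; for further cases it may hold less often.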